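Which bonds change in the step `CC[N+:8](=[CH2:2])[O-:4].CC/[CH:5]=[N:9]/C>>CC[N:8]1[CH2:2][N:9](C)[C@H:5](CC)[O:4]1`, how far along is its transition state, and how high is its barrier?

Two bonds have to form, C2-N9 and O4-C5. C2-N8 drops to a single bond, and N9-C5 drops to a single bond. N8-O4 is drawn as a single bond on both sides.

As drawn, from left to right, this step is a 1,3-dipolar cycloaddition of a nitrone to an imine.

Partner A is `[CH2:2]=[N+:8]([O-:4])CC`, which bears C2, O4 and N8, and partner B is `CC/[CH:5]=[N:9]/C`, which bears C5 and N9.

Now the groups around these atoms. C2 is a methylene end, doubly bonded to N8. N8 carries the ethyl group and the formal positive charge, and O4 carries the formal negative charge. C5 bears an ethyl group and a hydrogen, and its double bond goes to N9, which bears a methyl group. C2 ends up bonded to N9 and O4 to C5, so a ring closes. It holds N8, C2, N9, C5 and O4, five atoms in all.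

How long are the two forming bonds at the transition state? The optimised structure has lengths of 1.96 Å for C2-N9 and 2.11 Å for O4-C5 at the transition state. For scale, the path closes with C2-N9 at 1.46 Å at the product end of the path and O4-C5 at 1.44 Å.

How far have these bonds come in terms of bonding? The bond orders are of Wiberg's kind, in the IAO basis and the charges are IAO charges, at B3LYP-D3(BJ)/def2-SVP. The forming bonds stand at a C2-N9 bond order of 0.44 at the transition state and an O4-C5 bond order of 0.33. The two forming bonds have made 39% of their change in bond order on average. Among the bonds already present, the structure shows a C2-N8 bond order of 1.37, an N9-C5 bond order of 1.53 and an N8-O4 bond order of 1.15.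

Where does this structure lie between reactants and product? The transition state is early. And how many stages does the path have? The path has a single stage.

The energy comes next. Unless something else is named, barriers are counted from the separated molecules and given in free energy (low modes after Grimme, 1 atm), in the gas phase, at ωB97X-D/def2-TZVP//B3LYP-D3(BJ)/def2-SVP. How high is the climb? The calculation gives a barrier that comes to 27.7 kcal/mol in free energy (low modes after Grimme, 1 atm) above the separated molecules at ωB97X-D/def2-TZVP//B3LYP-D3(BJ)/def2-SVP in the gas phase.

What does it cost to bend each partner into shape? The electronic distortion energy of partner A at B3LYP-D3(BJ)/def2-SVP in the gas phase, 16.0 kcal/mol, is larger than that of partner B, 7.1 kcal/mol. The attraction between the bent partners stands against this cost: the 16.0 kcal/mol of electronic energy to distort partner A, the 7.1 kcal/mol of electronic energy to distort partner B and the electronic interaction energy of -16.4 kcal/mol between them add up to the barrier of 6.7 kcal/mol in electronic energy above the separated molecules at B3LYP-D3(BJ)/def2-SVP in the gas phase.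

Which partner gives electrons on the way to the transition state? The charges come out as a net charge of -0.02 e on partner A at the transition state and a net charge of 0.02 e on partner B at the transition state. And the frontier orbitals, taken in each direction? The gap from the HOMO of partner A to the LUMO of partner B at B3LYP-D3(BJ)/def2-SVP, 6.1 eV, and the gap from the HOMO of partner B to the LUMO of partner A at B3LYP-D3(BJ)/def2-SVP, 6.0 eV, are about the same.

Where does the step end? Once the ring has closed, the step comes to a -4.5 kcal/mol reaction energy in free energy (low modes after Grimme, 1 atm) between the separate, relaxed molecules of the two sides at ωB97X-D/def2-TZVP//B3LYP-D3(BJ)/def2-SVP in the gas phase.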